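To the forecaster, the first thought on seeing `C[C:3]1=[C:1](N)[NH:9][CH2:5][CH2:8]O1` beside `[CH2-:5]/[NH+:9]=[C:1](/N)[C@:3]1(C)[CH2:8]O1` was that a saturated ring carbon would have to migrate. The drawn structures say this much by themselves. The reactant is a six-membered ring in which C8 is bonded to C5 on one side and to the ring oxygen on the other, and in which C3 carries a methyl group, the same oxygen and a double bond to C1. In the product C8-C3 forms and C8-C5 breaks, so C8, C3 and the oxygen make up a three-membered ring, while C5 is left as a terminal methylene with a formal negative charge on a nitrogen, N9, that is drawn positive.

The forecaster reasoned that nothing in the molecule would help such a shift. It thought that the amino group on C1 and the oxygen on C3 should make C3 a poor place for a migrating alkyl group to arrive. It argued, mistakenly, that C5 would have only the neighbouring positive nitrogen to carry the charge left on it; in an azomethine ylide like this product, that charge is shared with C1. The forecaster judged that the product, with its small ring and its separated charges, should lie high above the reactant. The forecaster concluded that the barrier would be very high, and that the transition state should resemble the product. The forecaster pictured C8 close to C3 at that point, and it expected the old bond to C5 to be stretched somewhat beyond the new one.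

The geometry is the natural place to begin. The bond that has to go starts from a C8-C5 distance of 1.52 Å at the reactant end of the path, and the bond that has to come ends at a C8-C3 distance of 1.48 Å at the product end of the path. Between these two minima the optimised saddle point has a single imaginary frequency of 586i cm-1. Its new contact appears as a C8-C3 distance of 1.93 Å at the transition state. For this bond, the forecast of 2.05 Å for C8-C3 is 0.12 Å longer than the calculated value and counts as a hit. The departing methylene is found with a C8-C5 distance of 2.65 Å. The forecast of 2.15 Å for C8-C5 is 0.50 Å shorter than the calculated value.

What the atoms move like at the saddle point is a separate question from where they stand. In the reactive vibration, of the stretching of the two forming and breaking bonds in the imaginary mode, C8-C3 makes up 71%.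

An energy needs its convention stated once: unless something else is named, an energy here is an electronic energy at M06-2X/def2-TZVP on geometries from B3LYP-D3(BJ)/def2-SVP in the gas phase, and a barrier is counted from the minimum at the reactant end of the path. The two minima are separated by a reaction energy in electronic energy between the minima at the two ends of the path at M06-2X/def2-TZVP//B3LYP-D3(BJ)/def2-SVP in the gas phase that comes to 55.6 kcal/mol. The height of the saddle point was evaluated with three functionals on the same geometries. One of them yields a barrier in electronic energy above the minimum at the reactant end of the path at B3LYP-D3(BJ)/def2-SVP in the gas phase that comes to 85.0 kcal/mol. A second yields a barrier in electronic energy above the minimum at the reactant end of the path at ωB97M-V/def2-TZVP//B3LYP-D3(BJ)/def2-SVP in the gas phase that comes to 90.1 kcal/mol. The third, the reference of this discussion, yields a barrier in electronic energy above the minimum at the reactant end of the path at M06-2X/def2-TZVP//B3LYP-D3(BJ)/def2-SVP in the gas phase that comes to 88.7 kcal/mol. Set against that number, the blind forecast of 68.0 kcal/mol for the barrier in electronic energy above the minimum at the reactant end of the path at M06-2X/def2-TZVP//B3LYP-D3(BJ)/def2-SVP in the gas phase lies 20.7 kcal/mol under the calculated value.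

The electronic side of the saddle point remains, and here too a convention comes in front: charges are IAO charges and bond orders are Wiberg bond orders in the IAO basis, at B3LYP-D3(BJ)/def2-SVP. The two bonds to C8 show a bond order of 0.47 for C8-C3 at the transition state and a bond order of 0.35 for C8-C5. The flanking bonds, which only change their order, show a bond order of 1.33 for C5-N9 and a bond order of 1.35 for C1-C3. In the drawings C1-C3 goes from double to single and C1-N9 from single to double, while C5-N9 is drawn single in both reactant and product and changes only in its computed order. The charges can be read atom by atom against the starting ring. The calculation has C5 with a charge of -0.14 e at the reactant end of the path and C5 with a charge of -0.31 e at the transition state. The migrating carbon is C8 with a charge of -0.03 e at the reactant end of the path and C8 with a charge of -0.20 e at the transition state. The receiving carbon is C3 with a charge of 0.07 e at the reactant end of the path and C3 with a charge of 0.17 e at the transition state.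

Expressed as progress, C8-C3 has covered 49% of the way to its product bond order, and C8-C5 has covered 67% of the way to its product bond order. On average the two forming and breaking bonds stand at 58% of their change in bond order. On the position of the saddle point along the path, the blind forecast that the transition state would be late does not hold: this is a central transition state.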